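Bonds to make and break, labels as in `CC(C)(C1CC1)[C:7]#[CH:5].C[BH:8]C>>CC(C)(C1CC1)/[CH:7]=[CH:5]/[B:8](C)C`: C5-B8 and C7-H8 form, B8-H8 breaks. The step drawn here, read from left to right, is a hydroboration of an alkyne by a free monomeric borane, boron and hydrogen adding to one side over four centres. On the left stands `[CH:5]#[C:7]C(C)(C)C1CC1`, a terminal alkyne: C5 is the end carbon and bears one hydrogen, while C7 is bonded to a carbon that carries two methyl groups and a cyclopropyl ring. The partner is `C[BH:8]C`, dimethylborane, in which B8 has three neighbours: two methyl carbons and H8. On the right stands a single molecule, `C[B:8](C)/[CH:5]=[CH:7]/C(C)(C)C1CC1`, an alkenylborane. H8 passes from B8 to C7, and C7 ends up with one hydrogen and the carbon bearing the two methyl groups and the ring. C5 holds B8 beside its own hydrogen, and B8 now has C5 where H8 stood. The link between C5 and C7 is drawn triple in the alkyne and double in the product. Across that double bond, the drawing puts B8 and H8 on one side, with the carbon substituent of C7 opposite B8.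

All energies are electronic energies in the gas phase; the geometries come from B3LYP-D3(BJ)/def2-SVP and stay the same at both levels; a reaction energy is the difference between the separate, relaxed molecules of the two sides. The reaction energy of this step is -53.0 kcal/mol at B3LYP-D3(BJ)/def2-SVP, -49.3 kcal/mol at ωB97M-V/def2-TZVP: a shift of +3.7 kcal/mol. In this class, with 104 steps counted, the median shift is +3.6 kcal/mol, with eight of ten between +2.8 kcal/mol and +4.4 kcal/mol; this step is among those counted and lies inside that span. As to a further step of the class, its reaction energy at B3LYP-D3(BJ)/def2-SVP plus 3.6 kcal/mol stands for the one at ωB97M-V/def2-TZVP, give or take 0.8 kcal/mol (how far the span above reaches from its median); the margin is on the shift between the two levels alone, not on how accurate either level is. Applied to this step, the rule turns -53.0 kcal/mol into -49.4 kcal/mol (plus 3.6 kcal/mol), where ωB97M-V/def2-TZVP gives -49.3 kcal/mol; 0.1 kcal/mol apart, inside the margin.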